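Reading the drawings as I would any substrate, the two starting materials are `C[C@:9]1(c2cccc(C#N)c2)[CH:5]=[CH:4][O:1]1` and `C[C@@:9]1(c2c(F)c(F)c(F)c(F)c2F)[CH:5]=[CH:4][O:1]1`. Each is a four-membered ring holding one oxygen and one double bond. O1 sits between C4 and C9, and C4 is double-bonded to C5. C9 carries a methyl group and an aryl group. That aryl group is the one change: 3-cyanophenyl in one member, pentafluorophenyl in the other. It sits directly on C9, an atom that loses its bond to O1. On opening, O1-C9 breaks, O1-C4 rises to a double bond, C5-C9 rises to a double bond and C4-C5 drops to a single bond. The open-chain products are `C/C(=C/C=O)c1cccc(C#N)c1` and `C/C(=C/C=O)c1c(F)c(F)c(F)c(F)c1F`.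

The forecaster reasoned that C9 would turn electron-poor as the bond to oxygen stretched. It argued that five fluorines would withdraw more strongly than a single meta cyano group. The forecaster thought that the two ortho fluorines would twist the ring out of conjugation with C9. The forecaster assumed that opening the small ring would give the same drive in both members. The forecaster concluded that the 3-cyanophenyl member would have the lower barrier, and it guessed a size for the gap.

The level is ωB97M-V/def2-TZVP//B3LYP-D3(BJ)/def2-SVP in the gas phase and the energies are given in electronic energy, unless something else is named; a barrier is counted from the reactant at its lowest located minimum. The blind forecast that the 3-cyanophenyl member would have the lower barrier holds: the barrier in electronic energy above the reactant at its lowest located minimum at ωB97M-V/def2-TZVP//B3LYP-D3(BJ)/def2-SVP in the gas phase for the 3-cyanophenyl member, 26.7 kcal/mol, is lower than that for the pentafluorophenyl member, 28.4 kcal/mol. On the size of the gap, the blind forecast of 1.5 kcal/mol for the gap by which the 3-cyanophenyl member would lie below the other, both barriers taken in electronic energy above the reactant at its lowest located minimum at ωB97M-V/def2-TZVP//B3LYP-D3(BJ)/def2-SVP in the gas phase, came out 0.2 kcal/mol too small, which counts as a hit. Stated from one member to the other, the barrier in electronic energy above the reactant at its lowest located minimum at ωB97M-V/def2-TZVP//B3LYP-D3(BJ)/def2-SVP in the gas phase of the 3-cyanophenyl member lies 1.7 kcal/mol below that of the pentafluorophenyl member.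

How far has the ring opened at each transition state? The bond to ask about is the one on the carbon that carries the changed group. By bond order is meant the Wiberg bond order in the IAO basis, at B3LYP-D3(BJ)/def2-SVP. For that breaking bond, the share of its change in bond order that O1-C9 has made at the transition state of the pentafluorophenyl member, 54%, and that at the transition state of the 3-cyanophenyl member, 58%, are about the same. On the position of the saddle point along the path, the transition state is central in both members.

Now the far end of the step, the open-chain products. Here the reaction energy in electronic energy between the separate, relaxed molecules of the two sides at ωB97M-V/def2-TZVP//B3LYP-D3(BJ)/def2-SVP in the gas phase for the 3-cyanophenyl member, -23.2 kcal/mol, is higher than that for the pentafluorophenyl member, -24.7 kcal/mol.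

The barriers can also be read at the geometry's own level: the barrier in electronic energy above the reactant at its lowest located minimum at B3LYP-D3(BJ)/def2-SVP in the gas phase for the pentafluorophenyl member, 23.9 kcal/mol, is higher than that for the 3-cyanophenyl member, 22.3 kcal/mol.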